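Bonds to track in `N#C[C:6]1=[C:1](C#N)[C@:5]2(C(F)(F)F)[CH:4]=[CH:10][C@H:3]1[CH2:2][CH2:8]2>>N#C[c:6]1[c:1](C#N)[c:5](C(F)(F)F)[cH:4][cH:10][cH:3]1.[CH2:2]=[CH2:8]`: C5-C8 and C3-C2 are the two that break. The step drawn here, read from left to right, is a retro-Diels-Alder loss of an alkene from a bicyclooctadiene to an arene. The bicyclooctadiene `N#C[C:6]1=[C:1](C#N)[C@:5]2(C(F)(F)F)[CH:4]=[CH:10][C@H:3]1[CH2:2][CH2:8]2` has C5 and C3 as its bridgeheads, with three two-carbon bridges between them. C5 carries the trifluoromethyl group and C3 carries a hydrogen. One bridge runs from C5 through C1 and C6 to C3: a double bond joins C1 and C6, and each of these carbons has a cyano group. The second runs from C5 through C4 and C10 to C3: again a double bond, here between two carbons with one hydrogen each. The third is saturated, with C8 on C5 and C2 on C3, two methylene carbons joined by a single bond. Any two bridges and the two bridgeheads make a six-membered ring. With C5-C8 and C3-C2 broken, the saturated bridge leaves as ethylene, `[CH2:2]=[CH2:8]`, and C2-C8 rises to a double bond. New in `N#C[c:6]1[cH:3][cH:10][cH:4][c:5](C(F)(F)F)[c:1]1C#N` is the six-membered arene ring through C5, C1, C6, C3, C10 and C4. C5 and C3 now have two ring neighbours and one substituent each, and the trifluoromethyl group and the two cyano groups stand on three adjacent ring carbons. On geometries from B3LYP-D3(BJ)/def2-SVP throughout: electronic energies in the gas phase, with barriers from the reactant at its lowest located minimum. This step's barrier is 35.0 kcal/mol at M06-2X/def2-TZVP and 38.0 kcal/mol at ωB97M-V/def2-TZVP: it moves by +3.0 kcal/mol. Of its class 124 steps are computed alike: for them that move has a median of +3.2 kcal/mol, and eight of ten lie between +2.9 kcal/mol and +3.5 kcal/mol: this step lies inside that span. The barrier at ωB97M-V/def2-TZVP of a next step computed alike is estimated by its barrier at M06-2X/def2-TZVP with the class's median added, give or take 0.3 kcal/mol: of the steps counted, eight of ten or more bear that out. Left as it stands, this step's 35.0 kcal/mol at M06-2X/def2-TZVP lies 3.0 kcal/mol from its barrier at ωB97M-V/def2-TZVP; the sum with the median, 38.2 kcal/mol, is 0.2 kcal/mol off, within the allowance. This step is itself among the 124 steps counted.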